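I begin with what the forecaster could see: the structures, the bonds that change, the level and the medium. It could see no number of the calculation. Here is the step: `c1ccc(-[c:8]2nc[cH:5][n:9][n:3]2)cc1.C[C:7]#[C:1]Br>>C[c:7]1[c:8](-c2ccccc2)nc[cH:5][c:1]1Br.[N:9]#[N:3]`.

Partner A is `c1ccc(-[c:8]2nc[cH:5][n:9][n:3]2)cc1`, which bears N3, C5, C8 and N9, and partner B is `C[C:7]#[C:1]Br`, which bears C1 and C7. I fix the atoms before anything else. Partner A has a six-membered ring with three ring nitrogens. The phenyl group stands on C8. C5 bears a hydrogen. N3 and N9 are bonded to each other. In partner B, C7 carries the methyl group and C1 carries the bromine. A triple bond joins those two carbons. Two bonds must form: C8-C7 and C5-C1. Two must break: C8-N3 and N9-C5. That sets N3 and N9 free as dinitrogen.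

As drawn, from left to right, this step is a Diels-Alder reaction of a triazine or pyridazine with an alkyne in which dinitrogen leaves in the same kinetic step.

From the saddle point the path followed at this level leads down to the aromatic ring and N2 and passes the bicyclic adduct's geometry without stopping at a minimum.

Now the forecast. The forecaster reasoned that neither partner was strongly activated, and it guessed the barrier from that pairing. The forecaster reasoned that the methyl group would push electron density toward C1. It concluded that C1 would be the more nucleophilic alkyne end. The forecaster mistook C5 for the most electrophilic site of the ring, which in this triazine is the neighbouring CH carbon. It expected C5-C1 to be the advanced bond and C8-C7 to lag behind. It expected both forming bonds to be still long at the saddle point. It expected the loss of nitrogen to lie beyond that point. The forecaster concluded that the transition state would be early.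

I turn to the calculation and go to the saddle point. I start with the bond between the ring carbon that bears hydrogen and the bromine-bearing carbon. The optimised structure has C5-C1 measuring 2.04 Å at the transition state. The forecast of 2.15 Å for C5-C1 is 0.11 Å longer than the calculated value and counts as a hit.

Now the partner bond at the phenyl-bearing carbon. Here I find C8-C7 measuring 2.43 Å. The forecast of 2.65 Å for C8-C7 is 0.22 Å longer than the calculated value.

I still need the two ring bonds on the way out. The calculation has C8-N3 measuring 1.35 Å at the reactant end of the path and N9-C5 measuring 1.33 Å. At the saddle point I read C8-N3 measuring 1.38 Å at the transition state and N9-C5 measuring 1.39 Å.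

Lengths are done, so I move to bond orders. By bond order is meant the Wiberg bond order in the IAO basis, by charge the IAO charge, at B3LYP-D3(BJ)/def2-SVP. The bond order of C5-C1 at the transition state, 0.41, is larger than that of C8-C7, 0.23. C5-C1 has covered 29% of the way to its product bond order at the transition state, and C8-C7 has covered 17% of the way to its product bond order. On the ring side, C8-N3 has covered 12% of the way to its product bond order, and N9-C5 has covered 17% of the way to its product bond order. On average the four forming and breaking bonds stand at 19% of their change in bond order. The blind forecast that the transition state would be early holds: this is an early transition state.

Next I ask how the path is built. The path runs in two stages through a single transition state, with no minimum between them. Along the path C5-C1 changes before C8-N3, and along the path C5-C1 changes before N9-C5. Along the path N9-C5 and C8-N3 change together.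

Energies remain. Energies are given in electronic energy at M06-2X/def2-TZVP//B3LYP-D3(BJ)/def2-SVP in the gas phase, unless something else is named, and a barrier is counted from the complex of the two partners. Over the whole path I have a reaction energy in electronic energy between the minima at the two ends of the path at M06-2X/def2-TZVP//B3LYP-D3(BJ)/def2-SVP in the gas phase that comes to -95.6 kcal/mol.

What does the saddle point cost each partner? The electronic distortion energy of partner A at B3LYP-D3(BJ)/def2-SVP in the gas phase, 18.3 kcal/mol, and that of partner B, 17.4 kcal/mol, are about the same. The 18.3 kcal/mol of electronic energy to distort partner A, the 17.4 kcal/mol of electronic energy to distort partner B and the electronic interaction energy of -15.9 kcal/mol between them add up to the barrier of 19.8 kcal/mol in electronic energy above the separated molecules at B3LYP-D3(BJ)/def2-SVP in the gas phase.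

Now the barrier itself. The calculation gives a barrier of 30.9 kcal/mol in electronic energy above the complex of the two partners at M06-2X/def2-TZVP//B3LYP-D3(BJ)/def2-SVP in the gas phase. The blind forecast of 30.0 kcal/mol for the barrier in electronic energy above the complex of the two partners at M06-2X/def2-TZVP//B3LYP-D3(BJ)/def2-SVP in the gas phase lies 0.9 kcal/mol under the calculated value and counts as a hit.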